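`Fc1ccccc1[C:6]1=[CH:9][CH2:3][N:7]=[N:8][CH2:4]1`

Which bonds change when the ring of this reactant gives up its two nitrogen atoms, and how high is the barrier of that step? A fluorophenyl group, its fluorine on the aryl carbon next to the point of attachment, sits on C6, one of the two carbons of the ring double bond in the reactant: `Fc1ccccc1[C:6]1=[CH:9][CH2:3][N:7]=[N:8][CH2:4]1>>Fc1ccccc1[C:6]([CH:9]=[CH2:3])=[CH2:4].[N:7]#[N:8]`. As drawn, from left to right, this step is a retro-Diels-Alder loss of dinitrogen from a 3,6-dihydropyridazine to a diene.

The reactant holds a six-membered ring of four carbon atoms and two nitrogen atoms. Read round from the aryl-bearing carbon, C6 carries the double bond to C9, C9 has a single bond to C3, C3 has a single bond to N7, N7 carries the double bond to N8, N8 has a single bond to C4, and C4 has a single bond back to C6. C9 bears one hydrogen. C3 and C4 are methylene carbons, each bearing two hydrogens and bonded to one nitrogen atom. N7 and N8 bear no hydrogen and no substituent. The aryl group stands next to C4 and two ring bonds away from C3. The aryl ring and its fluorine take no part in the bond changes as drawn.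

Two bonds break: C3-N7 and C4-N8. No bond forms between atoms that were apart in the reactant, and every other change lies in a bond already present. The carbon product, `Fc1ccccc1[C:6]([CH:9]=[CH2:3])=[CH2:4]`, is an open-chain diene: C3-C9 rises to a double bond, C6-C4 rises to a double bond, and C9-C6 drops to a single bond. C3 and C4 are now methylene ends, and C6 bears the aryl group between them. In the second product, `[N:7]#[N:8]`, N8-N7 rises to a triple bond.

Counted from the reactant at its lowest located minimum; in this class one molecule passes through the saddle point; all at B3LYP-D3(BJ)/def2-SVP, geometries and harmonic frequencies too, as an ideal gas at 298.15 K and 1 atm. From electronic to Gibbs free energy a barrier adds three changes: zero-point energy, thermal enthalpy, and entropy times minus the temperature. In electronic energy 11.0 kcal/mol, in free energy 9.1 kcal/mol: this reaction's correction comes to -1.9 kcal/mol. By itself the entropy term is -0.2 kcal/mol: on one molecule's way to the saddle point, translation and nearly all rotation stay as they were. 337 reactions counted for the class: a median correction of -1.9 kcal/mol, four in five between -2.3 kcal/mol and -1.3 kcal/mol; here it lies inside that range. Taking 1.9 kcal/mol off the electronic barrier of each of these reactions gave the one in free energy to within 0.6 kcal/mol in at least four cases in five: the margin to keep. Here: 11.0 kcal/mol less 1.9 kcal/mol leaves 9.1 kcal/mol, against 9.1 kcal/mol computed: 0.0 kcal/mol apart, inside the margin.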